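`C/[N:9]=[CH:1]/[O:5][C:4](=O)c1cccc(F)c1>>C[N:9]([CH:1]=[O:5])[C:4](=O)c1cccc(F)c1`

`C/[N:9]=[CH:1]/[O:5][CH:4]=O>>C[N:9]([CH:1]=[O:5])[CH:4]=O`

The pair shown is made of two reactions of a single class: from left to right as drawn, a Mumm rearrangement each time.

The one change between the two structures is the group on C4: a 3-fluorophenyl ring in the 3-fluorophenyl member, a hydrogen in the hydrogen member. Left-hand side, both members: N9 carries a methyl group and is double-bonded to C1; C1 carries a hydrogen and is singly bonded to O5; O5 is bonded to C4, a carbonyl carbon. Right-hand side, both members: N9 is bonded to both C1 and C4, and each of those two carbons is a carbonyl carbon, with O5 now the oxygen on C1. The right-hand side has one new bond, N9-C4. O5-C4 is lost. C1-N9 drops to a single bond. C1-O5 rises to a double bond. The changed group stands directly on C4, an atom whose bonds change, on both sides of each reaction: on the left C4 also holds O5, on the right it also holds N9. In the 3-fluorophenyl member, the ring carbon bonded to C4 is next to that atom, and the fluorine is further off, meta to that ring carbon.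

The same structures, those optimised in the gas phase, are used in both media; the level B3LYP-D3(BJ)/def2-SVP and electronic energy are common to the four reaction energies; right-hand side less left-hand side, taken between the reactant and the product, each at its lowest located minimum: that is either member's reaction energy; which member has the lower, that is the more negative, reaction energy is said only for differences above 1.0 kcal/mol.

In the gas phase the 3-fluorophenyl member shows a reaction energy of -19.4 kcal/mol, the hydrogen member one of -23.0 kcal/mol; the two differ by 3.6 kcal/mol, with the hydrogen member the lower.

The 3-fluorophenyl member's reaction energy in a conductor-like polarizable continuum model of toluene amounts to -20.0 kcal/mol, the hydrogen member's to -24.0 kcal/mol: a difference of 4.0 kcal/mol, and the hydrogen member lies lower.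

The difference, the hydrogen member's reaction energy less the 3-fluorophenyl member's, is itself a reaction energy: that of a formal exchange, the hydrogen member's reaction run forwards and the 3-fluorophenyl member's run backwards.

Between the gas phase and the conductor-like model of toluene the shifts in reaction energy are -0.6 kcal/mol for the 3-fluorophenyl member, -1.0 kcal/mol for the hydrogen member; that takes the difference from -3.6 kcal/mol to -4.0 kcal/mol: a change of 0.4 kcal/mol.

Within the class (136 counted pairs from 109 reactions), a reaction energy shifts by 0.5 kcal/mol in the median, a difference by 0.3 kcal/mol (sizes only); eight in ten differences change by 0.6 kcal/mol at most; for the 96 pairs that can be ranked in the gas phase, the ranking in the conductor-like model of toluene is the same in 93, reversed in none and too close to call in 3; that count includes this pair.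

If the pair is a new one of this class, take the difference in the conductor-like model of toluene to be its value in the gas phase: within 0.6 kcal/mol of that value eight times out of ten; of the 96 ranked pairs the ranking survives in 93; single reaction energies are shifted more, but less than twice as much: 0.5 kcal/mol against 0.3 kcal/mol in the median; whether the continuum model is right in itself, these counts do not say.

For this pair the rule is off by 0.4 kcal/mol, a miss within the 0.6 kcal/mol that covers eight pairs in ten; in the gas phase as in the conductor-like model of toluene, the lower reaction energy belongs to the hydrogen member.

How often such an estimate holds was counted on some computed cases of the class; for further cases it may hold less often.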